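`[H]/N=[C:6]1/C[C:4]1(C)[NH:8]C.[NH:1]=[CH2:5]`

The ring to keep in view is the ring of six reacting atoms at the saddle point, running C5, C6, C4, N8, H8, N1, in this reaction: `[H]/N=[C:6]1/C[C:4]1(C)[NH:8]C.[NH:1]=[CH2:5]>>[H]/N=[C:6](/C/[C:4](C)=[N:8]/C)[CH2:5][NH2:1]`. The class of this step gathers steps that start from two molecules, drawn from a public data set and recomputed at one level, in each of which, as here, a carbon-carbon bond forms, a hydrogen-nitrogen bond forms, a carbon-carbon bond breaks, a hydrogen-nitrogen bond breaks, a carbon-nitrogen single bond becomes a double bond and a carbon-nitrogen double bond becomes a single bond. The class takes in which changing bonds share an atom and leaves out all else in a structure; in size the members go up to 10 non-hydrogen atoms.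

The cyclic partner `[H]/N=[C:6]1/C[C:4]1(C)[NH:8]C` has a three-membered carbon ring of C6, C4 and an unlabelled methylene carbon. C6 carries a double bond to an unlabelled imine nitrogen, which bears one hydrogen. C4 carries a methyl group and N8, and N8 bears a methyl group and H8. The other partner, `[CH2:5]=[NH:1]`, is methanimine: C5 bears two hydrogens, N1 bears one, and a double bond joins C5 and N1.

C5-C6 forms, joining the methylene end of methanimine to the ring carbon that carries the imine. C6-C4 breaks, which opens the three-membered ring. H8 changes partner in the same step: N8-H8 breaks and N1-H8 forms. C4-N8 rises to a double bond, and C5-N1 drops to a single bond. The product `[H]/N=[C:6](\[CH2:5][NH2:1])C/[C:4](C)=[N:8]/C` is an open chain: C6 bears C5 and the methylene carbon, N1 closes an aminomethyl group with two hydrogens on it, and N8 keeps a methyl group as its one substituent.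

One level throughout, B3LYP-D3(BJ)/def2-SVP, geometries and harmonic frequencies included; 298.15 K, ideal gases at 1 atm each; in this class two molecules meet at the saddle point; each barrier is taken from the separated molecules. A Gibbs free energy of activation adds to the electronic barrier the changes in zero-point energy, thermal enthalpy and, times minus the temperature, entropy. This step's barrier goes from 20.4 kcal/mol in electronic energy to 33.4 kcal/mol in free energy: by +13.0 kcal/mol. Two molecules become one unit at the saddle point, so free motion turns into vibration: the entropy term alone comes to +13.0 kcal/mol. Among 91 steps of this class the correction runs from +8.4 kcal/mol to +11.7 kcal/mol in four cases of five, with +10.5 kcal/mol as its median; the step told here lies over that range. With 10.5 kcal/mol added, the electronic barrier met the barrier in free energy within 2.1 kcal/mol in at least four of five counted steps; the same serves for a further step of the class. For this step the sum is 30.9 kcal/mol, the computed barrier 33.4 kcal/mol: a gap of 2.5 kcal/mol, outside the margin.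

How often such an estimate holds was counted on some computed cases of the class; for further cases it may hold less often.

On the same geometries the more reliable ωB97M-V/def2-TZVP gives this step an electronic barrier of 30.7 kcal/mol.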